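The forecaster's first thought on seeing `CC(C)[C@@H:1](C1CCC1)[C:8](=O)[N:3]=[N+:5]=[N-:7]>>CC(C)[C@@H:1](C1CCC1)[N:3]=[C:8]=O.[N:5]#[N:7]` was that C1 should pass from C8 to N3 while dinitrogen left.

The step drawn here, read from left to right, is a Curtius rearrangement.

What can be read off the drawing alone? C1 carries an isopropyl group and a cyclobutyl ring, and it is bonded to the carbonyl carbon C8. C8 also holds the azide chain through N3, and N5 and N7 complete that chain. On the right, C1 stands on N3, N3 is joined to C8, C8 keeps its oxygen, and N5 and N7 have left as dinitrogen. So C1-N3 forms, while C1-C8 and N3-N5 break.

What would such a change cost? The forecaster reasoned that stretching N3-N5 would be the main expense. It expected part of that expense to be repaid by the triple bond forming between N5 and N7 and by the growing C1-N3 contact. The forecaster argued that the branched carbon C1 would migrate a little more readily than a methyl group. It concluded that the barrier should lie somewhat below that of an unbranched analogue.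

And what should the saddle point look like? The forecaster expected a clear partial bond in C1-N3, with N3-N5 stretched past a double bond yet unbroken and C1-C8 partly broken. The forecaster reasoned that making and breaking would both stand near midway, and it concluded that the transition state would be central.

Each of these claims needs a number, and each number needs its terms fixed. Energies are given in electronic energy at M06-2X/def2-TZVP//B3LYP-D3(BJ)/def2-SVP in the gas phase, unless something else is named, and a barrier is counted from the reactant at its lowest located minimum. By bond order is meant the Wiberg bond order in the IAO basis, by charge the IAO charge, at B3LYP-D3(BJ)/def2-SVP.

Is there a large energy at stake between the two ends? The calculation places the two sides at a reaction energy of -54.8 kcal/mol in electronic energy between the separate, relaxed molecules of the two sides at M06-2X/def2-TZVP//B3LYP-D3(BJ)/def2-SVP in the gas phase.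

How high is the top of the path, and how much does the answer hang on the method? On the geometries optimised at B3LYP-D3(BJ)/def2-SVP, the saddle point's and those of the minima on both sides, the barrier in electronic energy above the reactant at its lowest located minimum in the gas phase comes to 33.7 kcal/mol at B3LYP-D3(BJ)/def2-SVP, 28.9 kcal/mol at B3LYP/6-31G(d), 29.0 kcal/mol at B3LYP-D3(BJ)/6-31G(d), 30.9 kcal/mol at ωB97X-D/def2-TZVP and 29.1 kcal/mol at M06-2X/def2-TZVP. The blind forecast of 27.0 kcal/mol for the barrier in electronic energy above the reactant at its lowest located minimum at M06-2X/def2-TZVP//B3LYP-D3(BJ)/def2-SVP in the gas phase was 2.1 kcal/mol too low.

Now the geometry, one bond at a time. A distance means little without its end point, so the forming bond needs both. The product has C1-N3 measuring 1.45 Å at the product end of the path, and the saddle point has C1-N3 measuring 2.21 Å at the transition state. The forecast of 2.05 Å for C1-N3 was 0.16 Å too short.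

The nitrogen chain needs the same treatment, this time with the reactant as reference. The optimised reactant has N3-N5 measuring 1.24 Å at the reactant end of the path, and the saddle point has N3-N5 measuring 1.78 Å at the transition state. The forecast of 1.55 Å for N3-N5 was 0.23 Å too short.

That leaves the bond from the migrating carbon to the carbonyl carbon, which shows C1-C8 measuring 1.52 Å at the reactant end of the path and then C1-C8 measuring 1.60 Å at the transition state.

Distances say where atoms stand. How much bonding is present there? The saddle point carries a C1-N3 bond order of 0.15, a C1-C8 bond order of 0.76 and an N3-N5 bond order of 0.50. Beside these stand a C8-N3 bond order of 1.45 and an N5-N7 bond order of 2.86. Of the two bonds that break, the bond order of C1-C8 at the transition state, 0.76, is larger than that of N3-N5, 0.50.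

What happens to the electrons on the nitrogen chain? The calculation pairs a charge of 0.36 e on N5 at the reactant end of the path with a charge of 0.15 e on N5 at the transition state. The neighbouring atom shows a charge of -0.32 e on N3 at the reactant end of the path and then a charge of -0.26 e on N3 at the transition state.

A bond order also has to be read against its full change, and that takes each bond in turn. C1-N3 has made 14% of its change in bond order. C1-C8 has made 20% of its change in bond order. N3-N5 has made 66% of its change in bond order.

In what sequence do the bonds go? Along the path N3-N5 changes before C1-N3, and along the path C1-C8 lags behind N3-N5.

Is anything lying between the two ends of the path? The path runs in one stage.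

One overall measure remains to be had. The three forming and breaking bonds have made 34% of their change in bond order on average at the transition state, and the same point has a synchronicity of 0.52 at the transition state.

Where, then, does the saddle point stand between reactant and product? The blind forecast that the transition state would be central does not hold: the transition state is early.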